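Start with the ring of atoms in which the bonds change, and you find it by reading the step as drawn: `C/[N:1]=[N+:2](\C)[N-:4]c1c(F)c(F)c(F)c(F)c1F.[CH:6]#[CH:8]>>C[N:1]1[N:2](C)[N:4](c2c(F)c(F)c(F)c(F)c2F)[CH:8]=[CH:6]1`. At the saddle point the reacting atoms N1, N2, N4, C8 and C6 form a ring of five atoms. The step drawn here, read from left to right, is a 1,3-dipolar cycloaddition of an azimine to an alkyne.

What do you see on the left? You see a chain of three nitrogens, with a methyl group on N1, a methyl group on N2 and a pentafluorophenyl group on N4. N2 carries the plus charge and N4 the minus charge. Beside this chain stands the alkyne, with its two carbons C6 and C8. Which bonds must form? There are two, N1-C6 and N4-C8. N1-N2 drops to a single bond, and C6-C8, drawn triple on the left, is drawn double on the right.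

The saddle point and the minima on both sides were optimised at B3LYP-D3(BJ)/def2-SVP in the gas phase. Every other level you meet today is a single point on those geometries. Two questions are open. How high is the barrier at each level, and how far apart do the levels put it?

A word on the energies: energies are given in electronic energy at B3LYP-D3(BJ)/def2-SVP in the gas phase, unless something else is named, and a barrier is counted from the separated molecules. The calculation on the optimised structures gives this step a 16.1 kcal/mol barrier in electronic energy above the separated molecules at B3LYP-D3(BJ)/def2-SVP in the gas phase. And the step as a whole, from left to right? It comes with a reaction energy of -54.6 kcal/mol in electronic energy between the separate, relaxed molecules of the two sides at B3LYP-D3(BJ)/def2-SVP in the gas phase.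

Now keep those geometries and turn to B3LYP/6-31G(d). Here you read a 22.0 kcal/mol barrier in electronic energy above the separated molecules at B3LYP/6-31G(d)//B3LYP-D3(BJ)/def2-SVP in the gas phase. The two sides of the step stand at a reaction energy of -48.3 kcal/mol in electronic energy between the separate, relaxed molecules of the two sides at B3LYP/6-31G(d)//B3LYP-D3(BJ)/def2-SVP in the gas phase. What is the shift in the barrier? Set against B3LYP-D3(BJ)/def2-SVP, B3LYP/6-31G(d)//B3LYP-D3(BJ)/def2-SVP raises the barrier, counted from the separated molecules, by 5.9 kcal/mol, both in electronic energy in the gas phase.

That leaves ωB97X-D/def2-TZVP, on the same geometries. What does the saddle point cost there? You find a 24.8 kcal/mol barrier in electronic energy above the separated molecules at ωB97X-D/def2-TZVP//B3LYP-D3(BJ)/def2-SVP in the gas phase. For the two sides of the step, the calculation has a reaction energy of -51.3 kcal/mol in electronic energy between the separate, relaxed molecules of the two sides at ωB97X-D/def2-TZVP//B3LYP-D3(BJ)/def2-SVP in the gas phase. And the shift in the barrier? Set against B3LYP-D3(BJ)/def2-SVP, ωB97X-D/def2-TZVP//B3LYP-D3(BJ)/def2-SVP raises the barrier, counted from the separated molecules, by 8.7 kcal/mol, both in electronic energy in the gas phase.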